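Both reactions start from the same peracid, `N#Cc1cccc([C:2](=[O:7])[O:10][OH:1])c1`, whose ring carries a cyano group well away from the reacting atoms. They differ in the alkene alone: `[CH2:6]=[CH:5]OC` in the methoxy member and `[CH2:6]=[CH2:5]` in the hydrogen member. The group that varies stands directly on C5, an atom that gains a bond to O1, while C6 is a methylene end in both alkenes. With labels on the reacting atoms, the methoxy reaction is `CO[CH:5]=[CH2:6].N#Cc1cccc([C:2](=[O:7])[O:10][OH:1])c1>>CO[C@H:5]1[CH2:6][O:1]1.N#Cc1cccc([C:2]([OH:7])=[O:10])c1`. The hydrogen member changes the same bonds: C6-O1, C5-O1 and H1-O7 form, while O1-H1 and O1-O10 break.

The forecaster reasoned that the peracid would act as an electrophile at oxygen. It reasoned that the barrier would fall as the alkene grew richer in electron density. The forecaster expected the lone pair of the methoxy group to donate strongly into the double bond and to stabilise positive character at C5. The forecaster concluded that the methoxy member would have the lower barrier. It expected a margin typical of a strong donor on an electrophilic oxygen transfer.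

Here the level is ωB97M-V/def2-TZVP//B3LYP-D3(BJ)/def2-SVP in the gas phase, energies are told in electronic energy and a barrier is measured from the separated molecules, save where something else is named. Concerning the direction, the blind forecast that the methoxy member would have the lower barrier holds: the barrier in electronic energy above the separated molecules at ωB97M-V/def2-TZVP//B3LYP-D3(BJ)/def2-SVP in the gas phase for the hydrogen member, 23.4 kcal/mol, is higher than that for the methoxy member, 18.9 kcal/mol. On the size of the gap, the blind forecast of 5.0 kcal/mol for the gap by which the methoxy member would lie below the other, both barriers taken in electronic energy above the separated molecules at ωB97M-V/def2-TZVP//B3LYP-D3(BJ)/def2-SVP in the gas phase, came out 0.5 kcal/mol too large, which counts as a hit. In the calculation, the barrier in electronic energy above the separated molecules at ωB97M-V/def2-TZVP//B3LYP-D3(BJ)/def2-SVP in the gas phase of the methoxy member lies 4.5 kcal/mol below that of the hydrogen member.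

The two transition states come next. The varied group stands on C5. The bond to ask about next is C5-O1. In the optimised structures, C5-O1 at the transition state of the methoxy member, 2.42 Å, is longer than that bond at the transition state of the hydrogen member, 2.07 Å. At the other alkene carbon, C6-O1 at the transition state of the hydrogen member, 2.05 Å, is longer than that bond at the transition state of the methoxy member, 2.01 Å.

How far has each bond come? For this question, bond orders are Wiberg bond orders in the IAO basis, at B3LYP-D3(BJ)/def2-SVP. At the transition state of the methoxy member, C5-O1 is less advanced than C6-O1, and at the transition state of the hydrogen member, C6-O1 and C5-O1 are about equally far along. Within the methoxy member, O1-O10 is further along than C5-O1 at the transition state of the methoxy member. The synchronicity at the transition state of the methoxy member, 0.57, is smaller than that at the transition state of the hydrogen member, 0.75. Across all the changing bonds, the mean share of their change in bond order that the several forming and breaking bonds have made at the transition state of the methoxy member, 23%, is smaller than that at the transition state of the hydrogen member, 29%, and the transition state is early in both members.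

Where the step ends is a further point of comparison: the reaction energy in electronic energy between the separate, relaxed molecules of the two sides at ωB97M-V/def2-TZVP//B3LYP-D3(BJ)/def2-SVP in the gas phase for the methoxy member, -50.7 kcal/mol, is lower than that for the hydrogen member, -49.4 kcal/mol.

The remaining bonds concern the transfer of H1 and the link between O1 and O10. Here H1-O7 at the transition state of the methoxy member, 1.70 Å, is longer than that bond at the transition state of the hydrogen member, 1.61 Å, and the two members are about the same in the O1-H1 distance and the O1-O10 distance, all at the transition state. Does the H1-O7 distance at the transition state go along with the barrier?

In this pair the lower barrier in electronic energy above the separated molecules at ωB97M-V/def2-TZVP//B3LYP-D3(BJ)/def2-SVP in the gas phase goes with the longer H1-O7 distance at the transition state.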